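In `C[Si](C)(C)[N:7]=[N+:9]=[N-:3].Cl[C:8]#[CH:2]>>C[Si](C)(C)[n:7]1[n:9][n:3][c:8](Cl)[cH:2]1` the bonds to be made are N7-C2 and N3-C8, and no link between two atoms has to be broken outright. As drawn, from left to right, this step is a 1,3-dipolar cycloaddition of an azide to an alkyne. The left side holds two molecules. One is trimethylsilyl azide, `C[Si](C)(C)[N:7]=[N+:9]=[N-:3]`, a chain of three nitrogens: N7 carries the silicon of the trimethylsilyl group, N9 in the middle bears the formal positive charge, and the end atom N3 bears the formal negative charge. The other is chloroacetylene, `[CH:2]#[C:8]Cl`, whose triple bond C2-C8 has a chlorine on C8 and a hydrogen on C2. The right side holds one molecule, `C[Si](C)(C)[n:7]1[cH:2][c:8](Cl)[n:3][n:9]1`, a triazole: a five-membered ring of three nitrogens and two carbons, with no formal charge on any atom. The new bond N7-C2 joins the silylated nitrogen to the hydrogen-bearing carbon, and the new bond N3-C8 joins the terminal nitrogen to the chlorine-bearing carbon. In a valence drawing of the ring, N7-N9 drops to a single bond, and C2-C8 is a double bond. One set of geometries, optimised at B3LYP-D3(BJ)/def2-SVP, serves both levels; by reaction energy is meant the difference between the separate, relaxed molecules of the two sides; the energies are electronic, in the gas phase. For this step the calculation gives a reaction energy of -71.4 kcal/mol at B3LYP-D3(BJ)/def2-SVP and of -64.1 kcal/mol at B3LYP-D3(BJ)/def2-TZVP; that is a shift of +7.3 kcal/mol. For this class (427 counted steps), the same change of level shifts the reaction energy by +8.2 kcal/mol in the median, by +7.1 kcal/mol to +9.3 kcal/mol in eight of ten; this step, one of those counted, lies inside that span. As to a further step of the class, its reaction energy at B3LYP-D3(BJ)/def2-SVP plus 8.2 kcal/mol stands for the one at B3LYP-D3(BJ)/def2-TZVP; the margin is 1.1 kcal/mol, as far as that span reaches from the median; what the margin covers is the shift's spread among the counted steps, not the error of either level. For this step the rule yields -71.4 kcal/mol plus 8.2 kcal/mol, that is -63.2 kcal/mol, against -64.1 kcal/mol at B3LYP-D3(BJ)/def2-TZVP, 0.9 kcal/mol away, inside the margin.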